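What happens in this step, and what do I do with its barrier when I meet a further step of the same sort?

Start with the drawing, where two formyl groups sit on one carbon of a three-membered ring: `O=[CH:8][C:3]1([CH:1]=[O:2])CO1>>O=[CH:8][O:2]/[CH:1]=[C:3]1\CO1`. The steps of one class all share one pattern of changing bonds between the same elements; in this step a carbon-oxygen bond forms, a carbon-carbon bond breaks, a carbon-carbon single bond becomes a double bond and a carbon-oxygen double bond becomes a single bond; the members are steps that start from one molecule, taken from two public data sets and computed anew. The sorting looks at the changing bonds and at which of them share an atom, at nothing beyond in the molecule; the members hold up to 10 non-hydrogen atoms.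

Let us take the reactant atom by atom. It is an epoxide, and its ring holds C3, a methylene carbon and an oxygen atom. C3 bears no hydrogen: its four bonds go to the ring oxygen, the ring methylene carbon, C1 and C8. C1 and C8 are the two formyl carbons, each with one hydrogen and a double bond to oxygen, and O2 is the oxygen on C1.

Now to the bonds that change. In this step a new O2-C8 bond forms and C3-C8 breaks. C1-C3 rises to a double bond, and O2-C1 drops to a single bond. At the saddle point the reacting atoms O2, C1, C3 and C8 form a ring of four atoms.

The product `O=[CH:8][O:2]/[CH:1]=[C:3]1\CO1` is a formate ester: C8 now bears a hydrogen and two oxygens, O2 links it to C1, and C1, with its hydrogen, is double-bonded to the ring atom C3.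

The two barriers are taken from the minimum at the reactant end of the path; one level serves throughout, B3LYP-D3(BJ)/def2-SVP, for geometries and harmonic frequencies too; free energies are for an ideal gas at 1 atm, 298.15 K; in this class one molecule passes through the saddle point. Three terms lead from the electronic barrier to the free energy of activation: zero-point energy, thermal enthalpy, and minus the temperature times the entropy, each as a change. This step's barrier is 50.3 kcal/mol in electronic energy and 50.7 kcal/mol in free energy: a correction of +0.4 kcal/mol. Taken alone the entropy term amounts to +1.5 kcal/mol; with one molecule, translation is kept and rotation nearly so, and what changes is vibration. Counted over 244 of the class's steps, the correction has a median of -1.8 kcal/mol; the middle four fifths reach from -3.2 kcal/mol to -0.4 kcal/mol; the step told here lies over that range. On a further step of the class take 1.8 kcal/mol off the electronic barrier and keep a margin of 1.4 kcal/mol: that held in at least four of five counted steps. Tried on this step: 50.3 kcal/mol with 1.8 kcal/mol taken off comes to 48.5 kcal/mol; the calculation gives 50.7 kcal/mol: 2.2 kcal/mol off, outside the margin.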